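The bonds to be made can be read from `[CH:9]#[N+:4][CH2-:8].COC[N:1]=[C:2](C)C>>COC[N:1]1[CH2:8][N:4]=[CH:9][C:2]1(C)C`: C9-C2 and C8-N1, both joining the two molecules, and no bond is lost outright. The step drawn here, read from left to right, is a 1,3-dipolar cycloaddition of a nitrile ylide to an imine. The ylide is a chain of three atoms. C9 carries one hydrogen and is drawn with a triple bond to N4, which bears the positive charge, and N4 is joined by a single bond to C8, a methylene end that bears the negative charge. The imine has its double bond between N1 and C2. N1 carries a methoxymethyl group, and C2 carries two methyl groups. In the product C2-N1 drops to a single bond, and a five-membered ring of N1, C8, N4, C9 and C2 is new, with no formal charge on any atom. C2 now bears C9 beside N1 and its two methyl groups, C8 is a methylene group between N1 and N4, and the triple bond at C9 is now a double bond to N4. Electronic energies in the gas phase, barriers from the separated molecules; both levels on geometries from B3LYP-D3(BJ)/def2-SVP. The barrier of this step: 3.4 kcal/mol at B3LYP-D3(BJ)/def2-SVP; 6.4 kcal/mol at B3LYP-D3(BJ)/def2-TZVP; the move, +3.0 kcal/mol. Computed alike, 31 steps of its class show a median move of +1.8 kcal/mol; eight of ten of those steps lie between +1.3 kcal/mol and +2.7 kcal/mol: this step lies over the upper end of that span. The B3LYP-D3(BJ)/def2-TZVP barrier of a next step computed alike is estimated from its B3LYP-D3(BJ)/def2-SVP barrier by adding the class's median, and 0.9 kcal/mol is the allowance: in the class itself that held for eight of ten or more of the steps. Left as it stands, this step's 3.4 kcal/mol at B3LYP-D3(BJ)/def2-SVP lies 3.0 kcal/mol from its barrier at B3LYP-D3(BJ)/def2-TZVP; counting the median in, the sum is 5.2 kcal/mol, the distance 1.2 kcal/mol: outside the allowance. This step belongs to the 31 steps counted.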